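Let us begin with what stays the same. In both reactions the dipole `C=[N+]([CH2-])C` adds across a terminal alkene, and we draw the methylcarbamoyl case with labels on the reacting atoms: `C[N+:6](=[CH2:1])[CH2-:5].CNC(=O)[CH:8]=[CH2:3]>>CNC(=O)[C@H:8]1[CH2:5][N:6](C)[CH2:1][CH2:3]1`.

Read the labels with us. The dipole has N6 as its middle atom, flanked by C1 and C5. The alkene offers C3, a methylene end, and C8, which bears the group. Two bonds form, C1-C3 and C5-C8, while C1-N6 drops to a single bond and C3-C8 drops to a single bond. The product is a five-membered ring running N6, C1, C3, C8, C5 and back to N6.

Now the one change. On C8 the methylcarbamoyl group of `[CH2:3]=[CH:8]C(=O)NC` gives way to the methyl group of `[CH2:3]=[CH:8]C`. Nothing else differs. The varied group sits directly on C8, an atom that gains a bond in this step.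

That leaves us some questions for the board. What happens to the barrier when the group is swapped? Does the swap touch only the bond that forms at C8, or does it reach C1-C3 at the other end of the alkene as well? And does the end of the step move with it?

Before we write down any energy, we fix the convention: here the level is ωB97M-V/def2-TZVP//B3LYP-D3(BJ)/def2-SVP in the gas phase, energies are told in electronic energy and a barrier is measured from the separated molecules, save where something else is named. The members are compared by their exo transition states, and the endo ones are left out. For the swap itself, in the calculation, from the methyl member to the methylcarbamoyl member the barrier in electronic energy above the separated molecules at ωB97M-V/def2-TZVP//B3LYP-D3(BJ)/def2-SVP in the gas phase goes down by 5.2 kcal/mol, from 0.1 kcal/mol to -5.1 kcal/mol.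

Let us look at each transition state in turn. To compare bonds at the two saddle points we need one yardstick, and the bond orders are of Wiberg's kind, in the IAO basis, at B3LYP-D3(BJ)/def2-SVP. The varied group stands on C8. The next bond to ask about is C5-C8, the one that reaches that carbon. Reading that bond at both saddle points, the share of its change in bond order that C5-C8 has made at the transition state of the methylcarbamoyl member, 4%, is smaller than that at the transition state of the methyl member, 20%.

Now we walk to the other end of the alkene, where C3 meets C1. The group is attached to the neighbour of C3, at C8. For this second new bond, the share of its change in bond order that C1-C3 has made at the transition state of the methyl member, 21%, is larger than that at the transition state of the methylcarbamoyl member, 5%.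

Within each member, which of the two new bonds has come further? C1-C3 and C5-C8 are about equally far along at the transition state of the methyl member. Likewise, C1-C3 and C5-C8 are about equally far along at the transition state of the methylcarbamoyl member.

Next we write the pair as one figure and mark the place of each saddle point on its path. The mean share of their change in bond order that the two forming bonds have made at the transition state of the methyl member, 21%, is larger than that at the transition state of the methylcarbamoyl member, 4%, and the transition state is early in both members.

And the end of the path, the finished rings? For those, the reaction energy in electronic energy between the separate, relaxed molecules of the two sides at ωB97M-V/def2-TZVP//B3LYP-D3(BJ)/def2-SVP in the gas phase for the methyl member, -73.4 kcal/mol, and that for the methylcarbamoyl member, -73.9 kcal/mol, are about the same.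

One more line for the board: how do the two members stand at the level of the geometries themselves? The calculation has it that the barrier in electronic energy above the separated molecules at B3LYP-D3(BJ)/def2-SVP in the gas phase for the methyl member, -2.7 kcal/mol, is higher than that for the methylcarbamoyl member, -7.0 kcal/mol.

Does the barrier go along with the share of change in C1-C3 in this pair?

In this pair the lower barrier in electronic energy above the separated molecules at ωB97M-V/def2-TZVP//B3LYP-D3(BJ)/def2-SVP in the gas phase goes with the smaller share of its change in bond order that C1-C3 has made at the transition state.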